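`[CH2:8]=[N+:9]=[N-:5].CC(=O)O[CH:4]=[C:7](C)C>>CC(=O)O[C@@H:4]1[N:5]=[N:9][CH2:8][C:7]1(C)C`

`[CH2:8]=[N+:9]=[N-:5].C[C:7](C)=[CH:4]C=O>>C[C:7]1(C)[CH2:8][N:9]=[N:5][C@@H:4]1C=O`

Taken from left to right as drawn, the one reaction is a 1,3-dipolar cycloaddition of a diazo compound to an alkene and so is the other.

Single change between the two structures: the group on C4, acetoxy in the acetoxy member, formyl in the formyl member. In the acetoxy member an oxygen atom ties the group to C4; in the formyl member its carbonyl carbon does. Left-hand side, both members: two molecules. One is the diazo compound, a chain of C8, N9 and N5, with C8 a methylene end, a formal plus charge on N9 and a formal minus charge on N5. The other is the alkene, with its double bond C7-C4, two methyl groups on C7, and a hydrogen and the varied group on C4. Right-hand side, both members: one molecule, a five-membered ring running C4, N5, N9, C8, C7 and back to C4, with no formal charges. New on the right are the bonds C8-C7 and N5-C4. C8-N9 drops to a single bond, and C7-C4 drops to a single bond. Note for later: the varied group stands on C4 on both sides, so it sits directly on an atom whose bonds change.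

The structures of reactants and products were optimised once, at B3LYP-D3(BJ)/def2-SVP, and both levels use them; the reaction energies compared are electronic ones, for the gas phase; which member has the lower, that is the more negative, reaction energy is said only for differences above 1.0 kcal/mol; both reaction energies are defined alike: the difference between the separate, relaxed molecules of the two sides, with the left-hand side subtracted.

At B3LYP-D3(BJ)/def2-SVP the acetoxy member shows a reaction energy of -30.5 kcal/mol, the formyl member one of -23.5 kcal/mol; the difference comes to 7.0 kcal/mol, and the lower value belongs to the acetoxy member.

At ωB97M-V/def2-TZVP, -37.5 kcal/mol is computed as the reaction energy of the acetoxy member, -32.0 kcal/mol as that of the formyl member; the difference comes to 5.5 kcal/mol, and the lower value belongs to the acetoxy member.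

Subtracting the acetoxy member's reaction energy from the formyl member's gives the energy of a formal exchange: the formyl member's reaction forwards, the acetoxy member's backwards.

Putting ωB97M-V/def2-TZVP in place of B3LYP-D3(BJ)/def2-SVP shifts the acetoxy member's reaction energy by -7.0 kcal/mol and the formyl member's by -8.5 kcal/mol; that takes the difference from +7.0 kcal/mol to +5.5 kcal/mol: a change of 1.5 kcal/mol.

From 150 reactions of this class 132 pairs were formed and counted: by size, reaction energies shift by 5.8 kcal/mol in the median and differences change by 0.5 kcal/mol; eight in ten differences change by no more than 1.3 kcal/mol; ranking is possible at B3LYP-D3(BJ)/def2-SVP for 92 pairs: at ωB97M-V/def2-TZVP the ranking comes out the same in 77, opposite in none, too close to call in 15; this pair is part of that count.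

In the case of one more pair from this class, the difference at B3LYP-D3(BJ)/def2-SVP serves as the estimate at ωB97M-V/def2-TZVP, to within 1.3 kcal/mol eight times out of ten; in 77 of the 92 ranked pairs the lower member stays the same; single reaction energies are shifted at least twice as much, 5.8 kcal/mol against 0.5 kcal/mol in the median; the 1.3 kcal/mol reflects how the differences scatter, not how accurate either level is.

For this pair the rule is off by 1.5 kcal/mol, a miss outside the 1.3 kcal/mol that covers eight pairs in ten; the ranking is the same both times: the acetoxy member lies lower at B3LYP-D3(BJ)/def2-SVP and at ωB97M-V/def2-TZVP.

How often such an estimate holds was counted on some computed cases of the class; for further cases it may hold less often.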